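How does this step run, `C[C:4]1(C)[CH:3]=[C:5](Cl)[CH:2]=[CH:6][S:9]1>>C[C:4](C)=[CH:3]/[C:5](Cl)=[CH:2]\[CH:6]=[S:9]`, and how high is its barrier?

Start with what sits on the reacting atoms of `C[C:4]1(C)[CH:3]=[C:5](Cl)[CH:2]=[CH:6][S:9]1`. C4 carries two methyl groups and is bonded to S9 and C3. S9 has no substituent, and its other ring neighbour is C6, which bears one hydrogen. C3 also bears one hydrogen, and its other neighbour is C5, the ring carbon with the chlorine. C2, with one hydrogen, links C5 to C6.

The step drawn here, read from left to right, is a six-electron ring opening of a 2H-thiopyran, in which the bond from sulfur to the saturated ring carbon breaks, to an open-chain thiocarbonyl compound with a cis middle double bond.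

The drawn ring holds six atoms, with double bonds at C3-C5 and C2-C6. S9-C4 breaks, and C4 and S9 are now the two ends of a chain. C3-C5 drops to a single bond. C2-C6 drops to a single bond. C4-C3 rises to a double bond, and C4 now bears its two methyl groups on an alkene end. C5-C2 rises to a double bond, with the chlorine on C5. S9-C6 rises to a double bond, and S9 now stands terminal as the thiocarbonyl sulfur of `CC(C)=C/C(Cl)=C\C=S`.

Both barriers start from the reactant at its lowest located minimum; B3LYP-D3(BJ)/def2-SVP is the level of geometries, harmonic frequencies and energies alike; the gas is ideal, 1 atm, 298.15 K; in this class one molecule passes through the saddle point. Three terms lead from the electronic barrier to the free energy of activation: zero-point energy, thermal enthalpy, and minus the temperature times the entropy, each as a change. In electronic energy the barrier is 20.7 kcal/mol, in free energy 19.2 kcal/mol: this step's correction comes to -1.5 kcal/mol. Taken alone the entropy term amounts to -0.2 kcal/mol; with one molecule, translation is kept and rotation nearly so, and what changes is vibration. The median of the corrections over 290 counted steps of this class is -1.6 kcal/mol; between -2.0 kcal/mol and -1.2 kcal/mol lie four of five; the step told here lies inside that range. The rule to carry over: electronic barrier less 1.6 kcal/mol gives the barrier in free energy, within 0.4 kcal/mol for at least four in five counted steps. Here: 19.1 kcal/mol with the median correction, 19.2 kcal/mol by the calculation: 0.1 kcal/mol apart, inside the margin. With the geometries unchanged, a better level, ωB97M-V/def2-TZVP, gives this step an electronic barrier of 29.3 kcal/mol.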